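The bonds to make and break can be read from the drawn step `C[C:4](=[CH2:5])[O:3][CH2:7]/[CH:2]=[CH:8]/c1ccc(F)cc1>>C[C:4]([CH2:5][C@@H:8](c1ccc(F)cc1)[CH:2]=[CH2:7])=[O:3]`: C5-C8 forms and O3-C7 breaks. C5 is the methylene end of the carbon-carbon double bond on C4, and C8 is the alkene carbon that bears the fluorophenyl ring. O3 links C4 and C7 in the ether. Around these two changes the drawing shifts the remaining bonds: C4-O3 rises to a double bond, C7-C2 rises to a double bond, C5-C4 drops to a single bond, and C2-C8 drops to a single bond. The product is a ketone at C4, with a terminal vinyl group made of C2 and C7 on C8.

The step drawn here, read from left to right, is a Claisen-type [3,3]-sigmatropic rearrangement of an allyl vinyl or allyl aryl ether, sulfide or amine.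

On which structures do the energies stand? The saddle point and the minima on both sides were optimised at B3LYP-D3(BJ)/def2-SVP in the gas phase, and every other level here is a single point on those structures. At the saddle point the six reacting atoms form a ring, and its shape is a chair.

Two questions remain open. How high is the barrier at the geometry's own level, and how far does that number differ from level to level?

The setting, unless another is named: electronic energy, B3LYP-D3(BJ)/def2-SVP, the gas phase, with a barrier measured from the reactant at its lowest located minimum. On the way from reactant to product, the step has to cross a 26.6 kcal/mol barrier above the reactant at its lowest located minimum, in electronic energy at B3LYP-D3(BJ)/def2-SVP in the gas phase. Between the two ends of the step stands a -15.6 kcal/mol reaction energy between the reactant and the product, each at its lowest located minimum, in electronic energy at B3LYP-D3(BJ)/def2-SVP in the gas phase.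

What does PBE0-D3(BJ)/def2-TZVP give on these structures? The saddle point there carries a 28.8 kcal/mol barrier above the reactant at its lowest located minimum, in electronic energy at PBE0-D3(BJ)/def2-TZVP//B3LYP-D3(BJ)/def2-SVP in the gas phase. The two ends of the step are separated by a -15.6 kcal/mol reaction energy between the reactant and the product, each at its lowest located minimum, in electronic energy at PBE0-D3(BJ)/def2-TZVP//B3LYP-D3(BJ)/def2-SVP in the gas phase. Going from B3LYP-D3(BJ)/def2-SVP to PBE0-D3(BJ)/def2-TZVP//B3LYP-D3(BJ)/def2-SVP, in electronic energy in the gas phase, raises the barrier, counted from the reactant at its lowest located minimum, by 2.2 kcal/mol.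

The next question goes to M06-2X/6-31G(d), on the same structures. The step now has a 33.2 kcal/mol barrier above the reactant at its lowest located minimum, in electronic energy at M06-2X/6-31G(d)//B3LYP-D3(BJ)/def2-SVP in the gas phase. For its two ends the calculation has a -15.8 kcal/mol reaction energy between the reactant and the product, each at its lowest located minimum, in electronic energy at M06-2X/6-31G(d)//B3LYP-D3(BJ)/def2-SVP in the gas phase. Going from B3LYP-D3(BJ)/def2-SVP to M06-2X/6-31G(d)//B3LYP-D3(BJ)/def2-SVP, in electronic energy in the gas phase, raises the barrier, counted from the reactant at its lowest located minimum, by 6.6 kcal/mol.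

And what does ωB97X-D/6-311+G(d,p) give on the same structures? Here the step carries a 31.2 kcal/mol barrier above the reactant at its lowest located minimum, in electronic energy at ωB97X-D/6-311+G(d,p)//B3LYP-D3(BJ)/def2-SVP in the gas phase. Its two ends are separated by a -19.3 kcal/mol reaction energy between the reactant and the product, each at its lowest located minimum, in electronic energy at ωB97X-D/6-311+G(d,p)//B3LYP-D3(BJ)/def2-SVP in the gas phase. Going from B3LYP-D3(BJ)/def2-SVP to ωB97X-D/6-311+G(d,p)//B3LYP-D3(BJ)/def2-SVP, in electronic energy in the gas phase, raises the barrier, counted from the reactant at its lowest located minimum, by 4.6 kcal/mol.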